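Which bonds have to be made and broken in `C1COC([C:2]#[N+:7][S-:5])O1.CC(C)(C)[C:6]#[CH:3]>>CC(C)(C)[c:6]1[c:2](C2OCCO2)[n:7][s:5][cH:3]1`? Two bonds form, C2-C6 and S5-C3, and none breaks outright. C2-N7 and C6-C3 link the same atoms on both sides of the arrow, but each is drawn as a triple bond on the left and as a ring bond on the right.

What are the two partners? The first is the nitrile sulfide `[S-:5][N+:7]#[C:2]C1OCCO1`, with the chain C2, N7, S5 at its reacting end. C2 is triple-bonded to N7, N7 carries a formal positive charge, and S5, bonded to N7 alone, carries a formal negative charge. The second is the alkyne `[CH:3]#[C:6]C(C)(C)C`, whose triple bond C6-C3 stands at the end of the molecule.

The step drawn here, read from left to right, is a 1,3-dipolar cycloaddition of a nitrile sulfide to an alkyne.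

What sits on the reacting atoms? C2 carries a dioxolane ring, attached through the ring carbon that stands between the two oxygen atoms. That ring has five members: two oxygen atoms, two methylene carbons and the carbon of attachment. C6 carries a tert-butyl group, a quaternary carbon with three methyl groups. C3 carries one hydrogen atom. N7 and S5 carry no further group.

Which end of the alkyne meets which end of the nitrile sulfide? C2 joins C6, so the two carbons that bear groups become neighbours. S5 joins C3, so the sulfur atom becomes bonded to the carbon that bears hydrogen.

What does that build? The product is `CC(C)(C)[c:6]1[cH:3][s:5][n:7][c:2]1C1OCCO1`, in which a ring runs from C2 through N7, S5, C3 and C6 and back to C2. Nitrogen and sulfur stand side by side in this ring. The dioxolane ring on C2 and the tert-butyl group on C6 occupy adjacent ring positions, and the hydrogen atom stays on C3, next to S5. The dioxolane ring is drawn the same on both sides of the arrow. Every atom of the two partners appears in the product, and nothing is lost.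

Energies are electronic, at B3LYP-D3(BJ)/def2-SVP in the gas phase, counted from the complex of the two partners; how far a bond has come means the share made of its change in Wiberg bond order between the path's two ends. The step has a barrier of 16.6 kcal/mol and a reaction energy of -73.8 kcal/mol. The saddle point in numbers: C2-C6 2.40 Å (bond order 0.23) and S5-C3 2.67 Å (bond order 0.25).

At the saddle point the two forming bonds have come 20% of their way on the mean; its class, 205 steps computed alike, has a median of 18%, with eight of ten from 16% to 20%: this step lies at the upper edge of that span, within a point of its end. Of these steps the half with a reaction energy of -75.4 kcal/mol or under has its saddle points at a median of 17%, the other half at 19%: in this class the bonds have come less far at the saddle points of the more downhill steps; this step is of the less downhill half. Three classes computed alike, in the order of their median reaction energies, each with that median and with the median of how far the bonds have come at its saddle points: this step's class, 205 steps: -75.4 kcal/mol, 18%; a loss of carbon dioxide from a beta-lactone ([2+2] cycloreversion to an alkene), 142 steps: -14.7 kcal/mol, 59%; a cheletropic loss of carbon monoxide from a cyclic ketone to a diene, 333 steps: +28.4 kcal/mol, 58%. On a next step of this step's class allow for 2 points to either side of the class's median: eight of ten or more of its steps lie within that; less far the more downhill that next step is.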